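Groups first, straight off the drawing: `C[C:6](=[O:4])[CH:2]=[C:9]=[O:1].N#C[C:3]#[C:10]C#N>>C[c:6]1[o:4][c:3](C#N)[c:10](C#N)[c:9](=[O:1])[cH:2]1`. The left-hand molecule is a chain of four carbons. A methyl group sits on C6, and C6 also carries O4 as a ketone oxygen. Next to C6 stands C2, which bears one hydrogen, the only hydrogen on any atom that changes its bonds here. On the other side of C2 comes C9, the ketene carbon, which carries O1 and nothing else. The partner has a carbon-carbon triple bond, C3-C10, and each of those two carbons bears one cyano group. Nothing else sits on it, and as drawn the alkyne is symmetric, so only the labels tell C3 from C10.

As drawn, from left to right, this step is a [4+2] cycloaddition of an alpha-oxoketene with an alkyne to a 4H-pyran-4-one.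

Now the atoms, counted round. O4, C6, C2 and C9 supply four ring atoms, C3 and C10 supply two, so a six-membered ring closes, with O1 outside it. Two bonds form and none break. O4-C3 is a new bond, from the ketone oxygen to one alkyne carbon. C9-C10 is the other new bond, from the ketene carbon to the second alkyne carbon.

The remaining changes lie in the bonds already there. C6-C2 rises to a double bond. O4-C6 drops to a single bond. C2-C9 drops to a single bond. The triple bond C3-C10 is drawn as a double bond in the product. C9-O1 is drawn double on both sides of the arrow.

In the product, O4 is the ring oxygen, bonded to C6 and C3. C6 keeps the methyl group and C2 keeps its hydrogen. C3 and C10 keep their cyano groups, and C9 is now a ring carbonyl carbon bonded to C2 and C10. Each new bond therefore ends on a carbon bearing a cyano group.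

How far have O4-C3 and C9-C10 come at the saddle point, and where does that stand among steps of the same class?

A bond's progress is the share made of its change in Wiberg bond order from end to end of the path; the energies, electronic, in the gas phase, at B3LYP-D3(BJ)/def2-SVP, count from the complex of the two partners. This step's barrier is 22.5 kcal/mol and its reaction energy -49.4 kcal/mol. At the saddle point O4-C3 measures 1.92 Å (bond order 0.35) and C9-C10 measures 2.37 Å (bond order 0.17). The 244 steps of its class, computed alike, have a median of 24% for how far the two forming bonds have come at the saddle point, and eight of ten lie between 15% and 27%; here it is 24% on the mean: this step lies inside that span. Cut in two at their median reaction energy, -58.4 kcal/mol, these steps part so: the more downhill half has its saddle points at a median of 23%, the other half at 25%: in this class the bonds have come less far at the saddle points of the more downhill steps; this step is of the less downhill half. Its class beside two others computed alike, in the order of their median reaction energies; each gives that median and the median of how far the bonds have come at the saddle points: this step's own class, 244 steps: -58.4 kcal/mol, 24%; 32 steps of the kind a cycloreversion of a primary ozonide to a carbonyl oxide and a carbonyl compound: -10.1 kcal/mol, 54%; 344 steps of the kind a [1,7]-sigmatropic hydrogen shift: -0.8 kcal/mol, 50%. Over the steps of this step's class the bond in O4-C3's place is the further along at the saddle point in 0 of every 100, the one in C9-C10's place in 67; in 33 the two are level or no call can be made; for this step no call can be made. Eight of ten or more of the steps of this step's class keep within 9 points of its median; allow for as much on a next step of the class; less far the more downhill that next step is.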